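When `C[C:10](=[O:5])[C:6](c1cccnc1)=[C:1]=[O:9]` meets `C[C:4]#[CH:2]`, two orientations are open: how high is the barrier of each, and where do the two transition states differ?

Both paths start from these same two molecules, and both build a six-membered ring with one oxygen in it. Two new bonds form on each path. In each, O5 and C1 take one alkyne carbon apiece, O5-C10 drops to a single bond, C6-C1 drops to a single bond, C2-C4 drops to a double bond, and C10-C6 rises to a double bond. The pyridine ring stays on C6, the methyl group stays on C10, and O9 stays on C1 on both paths.

What tells the paths apart is the alkyne itself: C2 bears a hydrogen and C4 bears a methyl group. On the substituted carbon at acyl oxygen path, O5-C4 forms and C1-C2 forms, as drawn in `C[C:10](=[O:5])[C:6](c1cccnc1)=[C:1]=[O:9].C[C:4]#[CH:2]>>C[c:10]1[o:5][c:4](C)[cH:2][c:1](=[O:9])[c:6]1-c1cccnc1`, which gives `C[c:4]1[cH:2][c:1](=[O:9])[c:6](-c2cccnc2)[c:10](C)[o:5]1`. On the substituted carbon at ketene carbon path, O5-C2 forms and C1-C4 forms, as drawn in `C[C:10](=[O:5])[C:6](c1cccnc1)=[C:1]=[O:9].C[C:4]#[CH:2]>>C[c:10]1[o:5][cH:2][c:4](C)[c:1](=[O:9])[c:6]1-c1cccnc1`, which gives `C[c:10]1[o:5][cH:2][c:4](C)[c:1](=[O:9])[c:6]1-c1cccnc1`. In `C[c:4]1[cH:2][c:1](=[O:9])[c:6](-c2cccnc2)[c:10](C)[o:5]1` the ring oxygen O5 has methyl-bearing carbons on both sides, C10 and C4; in `C[c:10]1[o:5][cH:2][c:4](C)[c:1](=[O:9])[c:6]1-c1cccnc1` it has C10 on one side and the hydrogen-bearing C2 on the other.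

Two terms come up below. By bond order is meant the Wiberg bond order in the IAO basis, by charge the IAO charge, at B3LYP-D3(BJ)/def2-SVP. Three things are open. How high is each barrier? Which of the two new bonds has come further at each transition state? Where do the two transition states differ in charge and in the balance of their new bonds?

As for position along each path, the transition state is early in both paths. Take the path that joins C4 to O5 and C2 to C1. At the transition state of the substituted carbon at acyl oxygen path, C1-C2 is further along than O5-C4. The two alkyne carbons at this saddle point carry a charge of 0.15 e on C4 at the transition state of the substituted carbon at acyl oxygen path and a charge of -0.25 e on C2. The other path joins C4 to C1 and C2 to O5. At the transition state of the substituted carbon at ketene carbon path, C1-C4 is further along than O5-C2. Its alkyne carbons carry a charge of -0.07 e on C2 at the transition state of the substituted carbon at ketene carbon path and a charge of -0.06 e on C4.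

The barriers come next. The level is ωB97M-V/def2-TZVP//B3LYP-D3(BJ)/def2-SVP in the gas phase and the energies are given in electronic energy, unless something else is named; a barrier is counted from the separated molecules. Going from the substituted carbon at ketene carbon path to the substituted carbon at acyl oxygen path lowers the barrier in electronic energy above the separated molecules at ωB97M-V/def2-TZVP//B3LYP-D3(BJ)/def2-SVP in the gas phase by 4.7 kcal/mol, from 25.1 kcal/mol to 20.4 kcal/mol. With both heights in hand, the substituted carbon at acyl oxygen path is favoured over the substituted carbon at ketene carbon path, of the paths computed. For the products of the two paths, the reaction energy in electronic energy between the separate, relaxed molecules of the two sides at ωB97M-V/def2-TZVP//B3LYP-D3(BJ)/def2-SVP in the gas phase on the substituted carbon at ketene carbon path, -58.4 kcal/mol, is higher than that on the substituted carbon at acyl oxygen path, -60.5 kcal/mol.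

Side by side, the two transition states differ at the acyl oxygen, where the charge on O5 at the transition state of the substituted carbon at acyl oxygen path, -0.47 e, is more negative than that at the transition state of the substituted carbon at ketene carbon path, -0.44 e. The balance of the two new bonds differs as well: the synchronicity at the transition state of the substituted carbon at acyl oxygen path, 0.41, is smaller than that at the transition state of the substituted carbon at ketene carbon path, 0.69. The two paths are about the same in the mean share of their change in bond order that the two forming bonds have made and the charge on C1, all at the transition state. A second pair of barriers stands beside these: the barrier in electronic energy above the separated molecules at B3LYP-D3(BJ)/def2-SVP in the gas phase on the substituted carbon at acyl oxygen path, 14.4 kcal/mol, is lower than that on the substituted carbon at ketene carbon path, 18.7 kcal/mol.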